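The pentafluorophenyl member: `C/[N:3]=[N+:7](\C)[N-:9]c1c(F)c(F)c(F)c(F)c1F.Cl[C:4]#[CH:8]>>C[N:3]1[N:7](C)[N:9](c2c(F)c(F)c(F)c(F)c2F)[C:4](Cl)=[CH:8]1`. The trifluoroacetyl member: `C/[N:3]=[N+:7](\C)[N-:9]C(=O)C(F)(F)F.Cl[C:4]#[CH:8]>>C[N:3]1[N:7](C)[N:9](C(=O)C(F)(F)F)[C:4](Cl)=[CH:8]1`. The pair shown is made of two reactions of a single class: each time, from left to right as drawn, a 1,3-dipolar cycloaddition of an azimine to an alkyne.

Same in both reactions: the alkyne, with chlorine on C4 and hydrogen on C8, and the azimine chain N3-N7-N9, with one methyl group on N3 and another on N7. The left-hand side is two separate molecules. In the azimine, N3 is double-bonded to N7, N7 carries the formal positive charge and N9 the formal negative charge. In the alkyne, C4 and C8 share a triple bond. The right-hand side is one molecule with no formal charges, a five-membered ring of N3, N7, N9, C4 and C8.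

New on the right: N3-C8 and N9-C4, so two bonds form. Nothing between these atoms is gone outright. N3-N7 drops to a single bond, and C8-C4 is a double bond in the ring.

The one changed group is the one on N9: a pentafluorophenyl ring in the pentafluorophenyl member, a trifluoroacetyl group in the trifluoroacetyl member. On both sides it sits directly on N9, so it is on an atom whose bonds change. On the left, that atom is the charged end of the chain. On the right, it is the ring nitrogen bonded to C4. N9 is attached to a ring carbon in the pentafluorophenyl member and to the carbonyl carbon in the trifluoroacetyl member. The fluorines are further off in both.

For both members the reaction energy is taken between the separate, relaxed molecules of the two sides, right-hand side less left-hand side; gas phase and electronic energy are common to the four reaction energies; a difference of 1.0 kcal/mol or less is too close to call; above that, the lower reaction energy is the more negative or less positive one; at neither level is a structure relaxed again: reactants and products stand as optimised at B3LYP-D3(BJ)/def2-SVP. For the reaction energy at M06-2X/def2-TZVP the calculation returns -54.1 kcal/mol for the pentafluorophenyl member and -59.7 kcal/mol for the trifluoroacetyl member, so that the trifluoroacetyl member lies 5.6 kcal/mol lower. The pentafluorophenyl member's reaction energy at ωB97M-V/def2-TZVP amounts to -58.0 kcal/mol, the trifluoroacetyl member's to -63.2 kcal/mol: a difference of 5.2 kcal/mol, and the trifluoroacetyl member lies lower. The difference, the trifluoroacetyl member's reaction energy less the pentafluorophenyl member's, is what a formal exchange would cost or give: the trifluoroacetyl member's reaction forwards together with the pentafluorophenyl member's backwards. Putting ωB97M-V/def2-TZVP in place of M06-2X/def2-TZVP shifts the pentafluorophenyl member's reaction energy by -3.9 kcal/mol and the trifluoroacetyl member's by -3.5 kcal/mol; that takes the difference from -5.6 kcal/mol to -5.2 kcal/mol: a change of 0.4 kcal/mol. For 590 counted pairs from 390 reactions of the class, by size, reaction energies shift by 2.8 kcal/mol in the median and differences change by 0.3 kcal/mol; eight in ten differences change by no more than 0.7 kcal/mol; 488 pairs can be ranked at M06-2X/def2-TZVP, and at ωB97M-V/def2-TZVP the ranking is unchanged in 459, reversed in none and lost, as too close, in 29; this pair was itself counted for the class. Given a further pair from this class, take the difference as it stands at M06-2X/def2-TZVP and use that value at ωB97M-V/def2-TZVP: eight pairs out of ten stay within 0.7 kcal/mol; in 459 of the 488 ranked pairs the lower member stays the same; for a single reaction energy the median shift is 2.8 kcal/mol: at least twice a difference's 0.3 kcal/mol; the counts compare one setting with the other and give no verdict on either level. This pair's own difference changes by 0.4 kcal/mol between the two settings, within the rule's 0.7 kcal/mol; the ranking is the same both times: the trifluoroacetyl member lies lower at M06-2X/def2-TZVP and at ωB97M-V/def2-TZVP.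

How often such an estimate holds was counted on some computed cases of the class; for further cases it may hold less often.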